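The bonds to be made and broken are read from the labelled reaction: `C[C:8](=[CH2:3])[CH-:7][N+:9]#[C:1]c1ccccc1>>C[C:8]1=[CH:7][N:9]=[C:1](c2ccccc2)[CH2:3]1`. The step drawn here, read from left to right, is a 1,5-electrocyclisation of a C-vinyl nitrile ylide. C1-C3 is the one bond that forms, and no bond is drawn as breaking. In the open-chain reactant `C[C:8](=[CH2:3])[CH-:7][N+:9]#[C:1]c1ccccc1`, C7 bears one hydrogen and the formal negative charge, and it is joined to N9, which bears the formal positive charge. N9 is triple-bonded to C1, and C1 carries the phenyl group. C7 is also joined to C8, which bears a methyl group and is double-bonded to the methylene end C3. The new bond joins this methylene end to the phenyl-bearing carbon C1. C8-C3 drops to a single bond, C7-C8 rises to a double bond, and C1-N9, drawn triple in the reactant, is drawn double in the product. What is new in the product `C[C:8]1=[CH:7][N:9]=[C:1](c2ccccc2)[CH2:3]1` is a five-membered ring of C1, C3, C8, C7 and N9 that carries no formal charge. Geometries from B3LYP-D3(BJ)/def2-SVP; on them electronic energies in the gas phase, barriers from the reactant at its lowest located minimum. From B3LYP/def2-SVP to B3LYP-D3(BJ)/def2-SVP this step's barrier goes from 14.0 kcal/mol to 12.8 kcal/mol: by -1.2 kcal/mol. The class's own record, 73 steps computed alike: a median move of -0.8 kcal/mol, eight of ten from -1.5 kcal/mol to -0.2 kcal/mol: this step lies inside that span. Take the barrier at B3LYP/def2-SVP of a next step computed alike and add the median of its class; the barrier at B3LYP-D3(BJ)/def2-SVP should lie within 0.7 kcal/mol of that: the sum lay that near in eight of ten or more of the steps counted. Taken as it is, this step's barrier at B3LYP/def2-SVP misses the one at B3LYP-D3(BJ)/def2-SVP by 1.2 kcal/mol; with the median added the sum reads 13.2 kcal/mol and misses by 0.4 kcal/mol: within the allowance. The 73 steps counted do not include this step.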